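Notes to self, one step, drawing in front of me: `C[S@@:9]([CH2:6][CH3:8])=[N:3]S(=O)(=O)c1ccccc1Cl>>[CH2:8]=[CH2:6].C[S:9][NH:3]S(=O)(=O)c1ccccc1Cl`.

The left side is one molecule. Sulfur S9 carries a methyl group and an ethyl chain, and a double bond to N3 is drawn. The ethyl chain is attached through its methylene carbon C6, and its end carbon C8 bears three hydrogens, H8 among them. N3 carries a sulfonyl group whose aryl ring has a chlorine on the carbon next to the one attached to the sulfonyl sulfur. S9 is drawn with a defined configuration.

As drawn, from left to right, this step is a syn elimination of a sulfilimine over five centres, the nitrogen taking the beta hydrogen, giving an alkene and a sulfenamide.

The right side has two molecules. One is ethene, built from C6 and C8, with two hydrogens on each carbon and nothing else attached. The other is the sulfenamide, where the sulfur-nitrogen link is drawn single and the sulfur carries a methyl group and nitrogen as its two neighbours. That sulfur has lost the configuration mark it had on the left.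

One bond is new on the product side: H8-N3, which puts a hydrogen on the nitrogen. Two bonds are gone: H8-C8, which takes one hydrogen off the end carbon, and C6-S9, which cuts the two-carbon unit from sulfur. C8-C6 rises to a double bond. Both sides are drawn as neutral molecules, with formal charges on neither.

Each reaction energy is the difference between the separate, relaxed molecules of the two sides: what the product side has, less what the reactant side has; the class is one in which one molecule becomes two; everything here is at B3LYP-D3(BJ)/def2-SVP in the gas phase, the geometries and harmonic frequencies too. A correction of -3.0 kcal/mol leads from this step's reaction energy of 2.4 kcal/mol in electronic energy to -0.6 kcal/mol with zero-point energy. Every vibration keeps some energy even at absolute zero, its zero-point energy; one molecule ends as two, so some vibrations have turned into free motion, and the product side holds less zero-point energy. Over all 8,144 computed steps in which one molecule becomes two, whatever their class, none larger than 24 non-hydrogen atoms, the middle one of the corrections is -3.8 kcal/mol; four in five stay between -5.0 kcal/mol and -2.4 kcal/mol; a step of an unknown class can go by this: take 3.8 kcal/mol off its electronic reaction energy, give or take 1.4 kcal/mol. The 39 steps counted for this class have their median correction at -2.9 kcal/mol, and four in five of the corrections lie between -3.1 kcal/mol and -2.3 kcal/mol; this step's own correction lies inside that range. With the class known, take 2.9 kcal/mol off a further step's electronic reaction energy to get the one with zero-point energy, with a margin of 0.6 kcal/mol, that range's farthest reach from its median; a margin here is on the correction alone, not on the reaction energy's own accuracy. The coarser rule, worked on this step, gives -1.4 kcal/mol where the calculation has -0.6 kcal/mol: 0.8 kcal/mol apart, inside the coarser rule's margin of 1.4 kcal/mol. Worked with the class's median, 2.4 kcal/mol less 2.9 kcal/mol comes to -0.5 kcal/mol, 0.1 kcal/mol from the computed -0.6 kcal/mol, inside the class's margin of 0.6 kcal/mol; here the class's rule comes nearer. This step's electronic reaction energy is better taken from ωB97M-V/def2-TZVP, which on the same geometries gives +6.9 kcal/mol. With zero-point energy that makes +3.9 kcal/mol, which is uphill, not downhill.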